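I begin with what the forecaster had. It saw the structures, the bonds that change, the level and the medium. Every number of the calculation stayed hidden from it. I start from the same drawing: `COC(=O)[C@@H:2]([O:8][CH:6]=[CH2:9])[C:7]#[C:3]C>>COC(=O)[CH:2]=[C:7]=[C:3](C)[CH2:9][CH:6]=[O:8]`.

The step drawn here, read from left to right, is a propargyl Claisen-type [3,3]-sigmatropic rearrangement to an allene.

In the computed transition state, the group on the carbon losing its bond to oxygen is pseudo-axial: seen along the breaking bond, it lies nearer than that carbon's hydrogen to the carbon beyond the oxygen; the pseudo-equatorial arrangement was not computed, so this barrier is that of the pseudo-axial arrangement alone and is not shown to be the reaction's lowest.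

I read the drawing atom by atom and commit to each link. C2 carries the ester group, O8 and the alkyne carbon C7. C7 is triple-bonded to C3, and C3 carries a methyl group. O8 is joined to C6, and C6 is double-bonded to the terminal carbon C9. That gives me one open chain of six atoms: C9, C6, O8, C2, C7, C3. Its two ends meet when C9-C3 forms. O8-C2 breaks in the same step. C6-O8 rises to a double bond, and the aldehyde group appears there. C2-C7 rises to a double bond as well. C9-C6 drops to a single bond, and C7-C3 drops to a double bond. I have the electron shuffle on paper now, and the drawing is done.

Now the forecaster's reasoning, in short. The forecaster reasoned that C9 would have to reach C3 across the alkyne. The forecaster judged that reach less comfortable than the corresponding one in an allyl system. It expected the barrier to be somewhat raised for that reason. It thought the ester group on C2 would do little to lower the barrier. The forecaster concluded with one figure for the height. It expected O8-C2 to be stretched well beyond its normal length. It expected C9-C3 to stay long, since attack on a linear alkyne carbon should keep the partners apart. The forecaster judged that both bonds would have changed by comparable amounts, and that the transition state would be central.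

That closes the forecast. I turn to the calculation and take the height of the barrier to begin with.

Unless something else is named, an energy here is an enthalpy at ωB97M-V/def2-TZVP on geometries from B3LYP-D3(BJ)/def2-SVP in the gas phase, and a barrier is counted from the minimum at the reactant end of the path.

Keeping the structures of the saddle point and of the minima on both sides as B3LYP-D3(BJ)/def2-SVP gave them, the barrier in enthalpy above the minimum at the reactant end of the path in the gas phase is 21.9 kcal/mol at B3LYP-D3(BJ)/def2-SVP, 19.4 kcal/mol at B3LYP-D3(BJ)/6-31G(d), 20.6 kcal/mol at B3LYP-D3(BJ)/def2-TZVP, 28.6 kcal/mol at M06-2X/6-31G(d) and 28.2 kcal/mol at ωB97M-V/def2-TZVP.

The blind forecast of 29.0 kcal/mol for the barrier in enthalpy above the minimum at the reactant end of the path at ωB97M-V/def2-TZVP//B3LYP-D3(BJ)/def2-SVP in the gas phase was 0.8 kcal/mol too high, which counts as a hit.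

The whole step comes with a -24.9 kcal/mol reaction energy in enthalpy between the minima at the two ends of the path at ωB97M-V/def2-TZVP//B3LYP-D3(BJ)/def2-SVP in the gas phase.

Next I want the lengths, and I take the breaking bond to begin with. The starting structure has O8-C2 at 1.41 Å at the reactant end of the path. The saddle point has O8-C2 at 1.89 Å at the transition state.

The forecast of 1.98 Å for O8-C2 was 0.09 Å too long, which counts as a hit.

The forming bond comes next. The finished product has C9-C3 at 1.52 Å at the product end of the path. The saddle point has C9-C3 at 2.39 Å at the transition state.

The forecast of 2.20 Å for C9-C3 was 0.19 Å too short.

One question remains. How far have the bonds come at the saddle point?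

By bond order is meant the Wiberg bond order in the IAO basis, by charge the IAO charge, at B3LYP-D3(BJ)/def2-SVP.

The two bonds that I drew as forming and breaking carry an O8-C2 bond order of 0.44 at the transition state and a C9-C3 bond order of 0.24. The other bonds of the ring stand at a C6-O8 bond order of 1.35, a C2-C7 bond order of 1.34 and a C9-C6 bond order of 1.56.

I check the charges on the atom pair of the breaking bond. O8 goes with -0.32 e on O8 at the reactant end of the path and -0.41 e on O8 at the transition state. C2 goes with 0.04 e on C2 at the reactant end of the path and -0.05 e on C2 at the transition state.

Now the progress of the two drawn bonds. O8-C2 stands at 54% of its change in bond order, and C9-C3 stands at 24% of its change in bond order. These changes are less even than the comparable amounts that the forecaster expected, with O8-C2 ahead. Along the path the bonds change in one stage, and along the path C9-C3 lags behind O8-C2. The two forming and breaking bonds have made 39% of their change in bond order on average at the transition state.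

The blind forecast that the transition state would be central does not hold: this is an early transition state.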